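Take the reactant end of the path, where every bond of `CCO[C@@]1(C)C[C@@H:7]2[N:4]=[N:8][C@@:2]1(C)[N:3]=[N:9]2` stands as drawn. What are you looking at? A cage with two bridgehead carbons, C2 and C7, joined by three bridges. One bridge is N4 and N8, linked by a double bond. The second is N3 and N9, also linked by a double bond. The third is a carbon bearing an ethoxy group and a methyl group, attached to C2, followed by a methylene group, attached to C7. C2 carries a methyl group of its own, and C7 carries a hydrogen. Any two bridges, taken with the two bridgeheads, make a ring of six atoms.

Now look across to the product end, which you can write down as `CCO[C@@]1(C)C[CH:7]=[N:4][N:8]=[C:2]1C` and `N#N`. One whole bridge has left as a molecule of nitrogen. The atoms that remain form a single ring of six: C2, N8, N4, C7, the methylene carbon and the carbon with the ethoxy group.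

What has to happen to the bonds? Read them off the two drawings, one at a time. C2-N3 breaks. N9-C7 breaks. Those are the two bonds lost, and no new connection between atoms appears. The rest is a change of bond type. C2-N8 rises to a double bond. C7-N4 rises to a double bond as well. N4-N8 drops to a single bond. N3-N9 ends up as the triple bond of the departing nitrogen. The ethoxy-bearing carbon and the methylene group take no part in this list.

The two bonds to watch are the breaking ones, and you will follow them by length and by bond order: by bond order is meant the Wiberg bond order in the IAO basis. That leaves three open questions. Where along the path does the transition state lie? How high is it? And do C2-N3 and N9-C7 change together, or one after the other?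

For the energies, fix the convention now: unless something else is named, an energy here is an electronic energy at B3LYP-D3(BJ)/def2-SVP in the gas phase, and a barrier is counted from the minimum at the reactant end of the path.

Let us walk the path. At our opening stop, keep your eyes on the two bonds from the bridgehead carbons to N3 and N9, and on the energy. 25% into the stretch of the path in which the bonds change, the electronic energy at B3LYP-D3(BJ)/def2-SVP in the gas phase stands at 8.5 kcal/mol above the minimum at the reactant end of the path; C2-N3 is 1.77 Å long (bond order 0.61), N9-C7 is 1.76 Å long (0.63).

Where, then, is the top of the climb? The transition state comes at 29% of the stretch of the path in which the bonds change, and judged by how far the bond changes have come, the transition state is central. How do the two breaking bonds compare at that saddle point? C2-N3 and N9-C7 are about equally far along at the transition state.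

And its height? The climb comes out as a barrier of 8.8 kcal/mol in electronic energy above the minimum at the reactant end of the path at B3LYP-D3(BJ)/def2-SVP in the gas phase. Right beside it stands a barrier of 11.7 kcal/mol in electronic energy above the minimum at the reactant end of the path at ωB97M-V/def2-TZVP//B3LYP-D3(BJ)/def2-SVP in the gas phase.

Now step over to the other side of the saddle point and look at the same two bonds once more, and at the energy there. 49% into the stretch of the path in which the bonds change, the electronic energy at B3LYP-D3(BJ)/def2-SVP in the gas phase stands at 2.6 kcal/mol above the minimum at the reactant end of the path; C2-N3 is 2.01 Å long (bond order 0.29), N9-C7 is 2.02 Å long (0.29).

What remains is the last question, the one about their order. Taking the whole path into view, along the path the bonds change in one stage. And for the pair you have been watching, along the path C2-N3 and N9-C7 change together.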